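A: One starting structure, two records of what it does. The open chain is `C[C:2](/[CH:7]=[CH:4]\O)=[C:1](/C)N`. C1 carries an amino group and a methyl group, C2 carries a methyl group, C7 is a plain methine, and C4 carries the hydroxyl group. The four labelled carbons run C1, C2, C7, C4 along the chain.

B: And the two paths?

A: Path 2 ends at `C[C:2]1=[CH:7][CH:4](O)[C:1]1(C)N`, drawn with no stereo marks. Path 1 ends at `C[C:2]1=[CH:7][C@H:4](O)[C@:1]1(C)N`, the same connectivity with both ring stereocentres marked, at C4 and at C1. The two paths make and break the same bonds, and the unmarked drawing does not tell whether their products differ. The open chain is achiral, so the reaction gives both enantiomers, and the hand drawn cannot explain any gap between the paths' numbers. The whole labelled change on path 1 is `C[C:2](/[CH:7]=[CH:4]\O)=[C:1](/C)N>>C[C:2]1=[CH:7][C@H:4](O)[C@:1]1(C)N`.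

B: Then the bond list is shared. Let me read it off. C1-C4 forms, joining the two chain ends. The reacting atoms make a ring of four atoms at the transition state.

A: Yes, on both paths. Inside the chain, C1-C2 drops to a single bond. C2-C7 rises to a double bond. C4-C7 drops to a single bond. One new bond, three shifted ones, and the product is a cyclobutene bearing the amino and methyl groups on C1 and the hydroxyl group on C4.

B: The product drawings alone do not show that the paths differ, then. What is open? How high is each climb? Do the two paths end at different energies? Where along the path does each saddle point sit? Do the charges on C1 and C4 differ between the two?

A: Position to begin with. A word on definitions: bond orders are Wiberg bond orders in the IAO basis and charges are IAO charges, at B3LYP-D3(BJ)/def2-SVP. As for the place of the saddle point, the transition state is central in both paths.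

B: And C1-C4 itself, with the charges at its two ends?

A: The calculation finds that the two paths are about the same in the share of its change in bond order that C1-C4 has made, the charge on C1 and the charge on C4, all at the transition state.

B: Now the energies. State the convention.

A: Here it is: what follows is electronic energy at ωB97M-V/def2-TZVP on geometries from B3LYP-D3(BJ)/def2-SVP in the gas phase wherever nothing else is named, with each barrier counted from the minimum at the reactant end of the path. For the climbs, the calculation gives that the barrier in electronic energy above the minimum at the reactant end of the path at ωB97M-V/def2-TZVP//B3LYP-D3(BJ)/def2-SVP in the gas phase on path 1, 49.7 kcal/mol, and that on path 2, 49.7 kcal/mol, are about the same.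

B: What about the far end of each path?

A: According to the calculation, the reaction energy in electronic energy between the minima at the two ends of the path at ωB97M-V/def2-TZVP//B3LYP-D3(BJ)/def2-SVP in the gas phase on path 1, 10.2 kcal/mol, and that on path 2, 10.2 kcal/mol, are about the same.

B: Does the geometry's own level separate them?

A: There the calculation gives a barrier of 48.2 kcal/mol in electronic energy above the minimum at the reactant end of the path at B3LYP-D3(BJ)/def2-SVP in the gas phase on path 2. Beside it stands a barrier of 48.2 kcal/mol in electronic energy above the minimum at the reactant end of the path at B3LYP-D3(BJ)/def2-SVP in the gas phase on path 1.

B: I would add a caution on levels. Only three quarters of those tried agree on which barrier is lower. Which verdict stands, and with what gap?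

A: By the calculation, the barrier in electronic energy above the minimum at the reactant end of the path at ωB97M-V/def2-TZVP//B3LYP-D3(BJ)/def2-SVP in the gas phase of path 2 and that of path 1 lie 0.0 kcal/mol apart, which counts as about the same. At ωB97M-V/def2-TZVP, path 1 and path 2 lie too close to say which barrier is lower.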